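Start with what sits at the reacting atoms in `[CH2:7]=[N+:4]=[N-:3].C[C:9]#[C:8]c1ccc(C#N)cc1>>C[C:9]1=[C:8](c2ccc(C#N)cc2)[N:3]=[N:4][CH2:7]1`: the alkyne carbon C9 carries a methyl group, its neighbour C8 carries a phenyl ring with a cyano group in the para position, and C7 of diazomethane is a bare methylene end with two hydrogens. As drawn, from left to right, this step is a 1,3-dipolar cycloaddition of a diazo compound to an alkyne. On the diazo side, C7 is drawn double-bonded to N4, the central nitrogen with the plus charge, and N4 is double-bonded to the terminal N3 with the minus charge. On the alkyne side, C9 and C8 share a triple bond. Two bonds form between the molecules: C7-C9 joins the methylene end to the methyl-bearing carbon, and N3-C8 joins the terminal nitrogen to the aryl-bearing carbon. C7-N4 drops to a single bond, and C9-C8 is drawn as a double bond on the product side. New in `C[C:9]1=[C:8](c2ccc(C#N)cc2)[N:3]=[N:4][CH2:7]1` is a five-membered ring of C7, C9, C8, N3 and N4, in which C7 keeps its two hydrogens as a ring methylene and both nitrogens are formally neutral.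

Gas phase, electronic energies, barriers from the complex of the two partners; the geometries come from B3LYP-D3(BJ)/def2-SVP. The barrier of this step: 19.1 kcal/mol at B3LYP-D3(BJ)/def2-SVP; 19.9 kcal/mol at B3LYP-D3(BJ)/def2-TZVP; the move, +0.8 kcal/mol. The moves of 54 steps computed alike in its class have the median +0.7 kcal/mol; between 0.0 kcal/mol and +1.2 kcal/mol fall eight of ten moves: this step lies inside that span. For a next step computed alike, put the B3LYP-D3(BJ)/def2-TZVP barrier at the B3LYP-D3(BJ)/def2-SVP barrier plus the class's median, allowance 0.7 kcal/mol: no fewer than eight of ten counted steps lay within the allowance. By themselves this step's two barriers differ by 0.8 kcal/mol; the median puts the sum at 19.8 kcal/mol, a distance of 0.1 kcal/mol: within the allowance. This step is not among the 54 steps counted.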